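The step as drawn is `C[C:9]([C+](C(F)(F)F)[CH:1]=[CH2:8])=[CH2:4]>>C[C:9]1=C(C(F)(F)F)[CH+:1][CH2:8][CH2:4]1`. The formal positive charge stands on an unlabelled carbon that carries a trifluoromethyl group. On one side of that carbon sits C1, which holds one hydrogen and a double bond to the methylene end C8. On the other side sits C9, which holds a methyl group and a double bond to the methylene end C4. The two methylene ends are the atoms that meet.

The new bond C8-C4 closes the ring. C8-C1 drops to a single bond, C9-C4 drops to a single bond, and the bond from C9 to the carbon that carries the trifluoromethyl group rises to a double bond. The product is a five-membered ring. As drawn, from left to right, this step is a 4 pi electrocyclic ring closure of a pentadienyl cation.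

How high is the barrier to this step? Unless something else is named, an energy here is an electronic energy at ωB97M-V/def2-TZVP on geometries from B3LYP-D3(BJ)/def2-SVP in the gas phase, and a barrier is counted from the reactant at its lowest located minimum. On that footing the calculation finds a barrier in electronic energy above the reactant at its lowest located minimum at ωB97M-V/def2-TZVP//B3LYP-D3(BJ)/def2-SVP in the gas phase that comes to 0.5 kcal/mol.

What becomes of this number when vibrations enter? Zero-point energy brings a barrier in electronic energy with zero-point energy above the reactant at its lowest located minimum at ωB97M-V/def2-TZVP//B3LYP-D3(BJ)/def2-SVP in the gas phase that comes to 0.0 kcal/mol. Enthalpy brings a barrier in enthalpy above the reactant at its lowest located minimum at ωB97M-V/def2-TZVP//B3LYP-D3(BJ)/def2-SVP in the gas phase that comes to -0.5 kcal/mol. Free energy brings a barrier in free energy (harmonic, 1 atm) above the reactant at its lowest located minimum at ωB97M-V/def2-TZVP//B3LYP-D3(BJ)/def2-SVP in the gas phase that comes to 0.3 kcal/mol.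

The treatment of low modes after Grimme places each vibration's entropy between that of a harmonic oscillator and that of a free rotor, the softer the vibration, the closer to the rotor, and it leaves zero-point energy and enthalpy harmonic. That treatment yields a barrier in free energy (low modes after Grimme, 1 atm) above the reactant at its lowest located minimum at ωB97M-V/def2-TZVP//B3LYP-D3(BJ)/def2-SVP in the gas phase that comes to 0.3 kcal/mol. A change of standard state yields a barrier in free energy (harmonic, 1 M) above the reactant at its lowest located minimum at ωB97M-V/def2-TZVP//B3LYP-D3(BJ)/def2-SVP in the gas phase that comes to 0.3 kcal/mol. With both applied, the step has a barrier in free energy (low modes after Grimme, 1 M) above the reactant at its lowest located minimum at ωB97M-V/def2-TZVP//B3LYP-D3(BJ)/def2-SVP in the gas phase that comes to 0.3 kcal/mol.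

What size do these shifts take at the level used for the geometries? Going from electronic energy to enthalpy at B3LYP-D3(BJ)/def2-SVP in the gas phase moves the barrier, counted from the reactant at its lowest located minimum, by 1.0 kcal/mol, which counts as about the same. Next, going from electronic energy to free energy (harmonic, 1 atm) at B3LYP-D3(BJ)/def2-SVP in the gas phase moves the barrier, counted from the reactant at its lowest located minimum, by 0.2 kcal/mol, which counts as about the same.

What does the choice of functional do to the barrier? Here the structures stay as they are: with the saddle point and the minima on both sides kept as optimised at B3LYP-D3(BJ)/def2-SVP, the barrier in electronic energy above the reactant at its lowest located minimum in the gas phase comes to 1.2 kcal/mol at B3LYP-D3(BJ)/def2-SVP, 1.7 kcal/mol at B3LYP/6-31G(d), 1.3 kcal/mol at M06-2X/def2-TZVP, 1.0 kcal/mol at ωB97X-D/def2-TZVP and 0.5 kcal/mol at ωB97M-V/def2-TZVP. Taken one by one, set against B3LYP-D3(BJ)/def2-SVP, B3LYP/6-31G(d)//B3LYP-D3(BJ)/def2-SVP moves the barrier, counted from the reactant at its lowest located minimum, by 0.5 kcal/mol, which counts as about the same, both in electronic energy in the gas phase. In the same way, set against B3LYP-D3(BJ)/def2-SVP, M06-2X/def2-TZVP//B3LYP-D3(BJ)/def2-SVP moves the barrier, counted from the reactant at its lowest located minimum, by 0.1 kcal/mol, which counts as about the same, both in electronic energy in the gas phase. The third comparison runs alike: set against B3LYP-D3(BJ)/def2-SVP, ωB97X-D/def2-TZVP//B3LYP-D3(BJ)/def2-SVP moves the barrier, counted from the reactant at its lowest located minimum, by 0.2 kcal/mol, which counts as about the same, both in electronic energy in the gas phase.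

What does a continuum around the cation do? For one solvent, going from the gas phase to a conductor-like polarizable continuum model of acetonitrile at B3LYP-D3(BJ)/def2-SVP, in electronic energy, lowers the barrier, counted from the reactant at its lowest located minimum, by 1.3 kcal/mol. With the second model of that solvent, going from the gas phase to the SMD (solvation model based on density) continuum model of acetonitrile at B3LYP-D3(BJ)/def2-SVP, in electronic energy, lowers the barrier, counted from the reactant at its lowest located minimum, by 1.6 kcal/mol. For the other solvent, going from the gas phase to a conductor-like polarizable continuum model of toluene at B3LYP-D3(BJ)/def2-SVP, in electronic energy, moves the barrier, counted from the reactant at its lowest located minimum, by 0.7 kcal/mol, which counts as about the same. Its second model gives this: going from the gas phase to the SMD (solvation model based on density) continuum model of toluene at B3LYP-D3(BJ)/def2-SVP, in electronic energy, moves the barrier, counted from the reactant at its lowest located minimum, by 1.0 kcal/mol, which counts as about the same.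

Where does the step lead? The step ends with a -35.4 kcal/mol reaction energy in electronic energy between the minima at the two ends of the path at B3LYP-D3(BJ)/def2-SVP in the gas phase. It also ends with a -39.4 kcal/mol reaction energy in electronic energy between the minima at the two ends of the path at ωB97M-V/def2-TZVP//B3LYP-D3(BJ)/def2-SVP in the gas phase.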